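Question: for the addition of a bromine-bearing furan to a methyl-substituted enal, how high is the barrier, how long are the two forming bonds at the transition state, and where on the path does that transition state lie?

The forecaster could see the drawn structures, the bonds that change, the level and the medium; it could see no energy, no length and no bond order from the calculation. What anyone can read off the drawings is this: partner A is `Br[c:1]1[cH:8][cH:9][cH:5]o1`, which bears C1, C5, C8 and C9, and partner B is `[CH2:6]=[C:2](C)C=O`, which bears C2 and C6. In partner A, C1 carries the bromine atom and C5 a hydrogen atom, and both are joined to the ring oxygen atom of the five-membered ring. In partner B, C2 carries the methyl group and the aldehyde group, and C6 is a methylene end. C1-C2 forms and C5-C6 forms. In the drawn product C8-C9 rises to a double bond, while C1-C8 drops to a single bond, C9-C5 drops to a single bond and C2-C6 drops to a single bond. The reacting atoms form a ring of six atoms at the transition state, in the endo arrangement, with the aldehyde group s-cis to the reacting C2-C6 double bond.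

On the barrier, the forecaster reasoned that the furan ring would be a reluctant four-carbon component, since it should have to give up its cyclic stabilisation on the way to the oxygen-bridged bicycle. The forecaster thought that the aldehyde group would ease the climb only to a limited degree. On the two lengths, the forecaster argued that the forming bonds would be unequal, because C1-C2 should join two heavily substituted carbon atoms. It reasoned that C6 would be the end of the enal to be attacked and that C5 would be the more open end of the furan. The C5-C6 contact was therefore expected to be the shorter one, and the C1-C2 contact was expected to stay stretched out. On the position, the forecaster concluded that the transition state should sit midway along the path, since the ring stabilisation would have to be given up and the energy released was expected to be limited.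

Now the calculation, geometry before energy. The optimised saddle point has a single imaginary frequency of 400i cm-1, and the path has a single stage. For the bond between the two substituted carbon atoms it shows a C1-C2 distance of 2.73 Å at the transition state. On this length, the forecast of 2.55 Å for C1-C2 is 0.18 Å shorter than the calculated value. The other contact comes out with a C5-C6 distance of 1.87 Å. The forecast of 2.10 Å for C5-C6 is 0.23 Å longer than the calculated value. The motion across the saddle point is shared out unevenly: C5-C6 makes up 89% of the stretching of the two forming bonds in the imaginary mode.

How far the bonds have come needs a measure, and here the bond orders are of Wiberg's kind, in the IAO basis and the charges are IAO charges, at B3LYP-D3(BJ)/def2-SVP. By that measure C1-C2 has made 17% of its change in bond order at the transition state, and C5-C6 has made 59% of its change in bond order. Over both, the two forming bonds have made 38% of their change in bond order on average. As to where the saddle point lies on the path, the blind forecast that the transition state would be central does not hold: this is an early transition state.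

Charge also moves between the two molecules, for partner A has given up 0.19 e of charge at the transition state. The orbital energies point the same way, because the gap from the HOMO of partner A to the LUMO of partner B at B3LYP-D3(BJ)/def2-SVP, 4.5 eV, is smaller than the gap from the HOMO of partner B to the LUMO of partner A at B3LYP-D3(BJ)/def2-SVP, 7.0 eV.

The energies remain, and their convention comes before them: the level is ωB97M-V/def2-TZVP//B3LYP-D3(BJ)/def2-SVP in the gas phase and the energies are given in electronic energy, unless something else is named; a barrier is counted from the separated molecules. On the geometry's own level the climb can be taken apart: the 15.5 kcal/mol of electronic energy to distort partner A, the 16.9 kcal/mol of electronic energy to distort partner B and the electronic interaction energy of -18.9 kcal/mol between them add up to the barrier of 13.5 kcal/mol in electronic energy above the separated molecules at B3LYP-D3(BJ)/def2-SVP in the gas phase. The product side is reached with a reaction energy of -13.3 kcal/mol in electronic energy between the separate, relaxed molecules of the two sides at ωB97M-V/def2-TZVP//B3LYP-D3(BJ)/def2-SVP in the gas phase. The refined energy puts the saddle point at a barrier of 20.3 kcal/mol in electronic energy above the separated molecules at ωB97M-V/def2-TZVP//B3LYP-D3(BJ)/def2-SVP in the gas phase. Regarding the height, the blind forecast of 21.0 kcal/mol for the barrier in electronic energy above the separated molecules at ωB97M-V/def2-TZVP//B3LYP-D3(BJ)/def2-SVP in the gas phase lies 0.7 kcal/mol over the calculated value and counts as a hit.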